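Two bonds must break in `COC1=[CH:9][C@H:7]2[N:4]=[N:1][C@:5]1(C)[N:8]=[N:10]2>>COc1[c:5](C)[n:1][n:4][cH:7][cH:9]1.[N:10]#[N:8]`, C5-N8 and N10-C7, and none must form between atoms that are apart on the left. As drawn, from left to right, this step is a retro-Diels-Alder loss of dinitrogen from the bicyclic adduct of an azine and an alkyne. The reactant `COC1=[CH:9][C@H:7]2[N:4]=[N:1][C@:5]1(C)[N:8]=[N:10]2` is a bicycle with bridgeheads C5 and C7, joined by three bridges of two atoms each: N1 with N4, N8 with N10, and C9 with the carbon that bears the methoxy group. Each bridge holds one double bond. C5 carries a methyl group and is bonded to the methoxy-bearing carbon; C7 carries a hydrogen and is bonded to C9. Of the two products, `[N:10]#[N:8]` is dinitrogen, made up of N8 and N10, and the double bond between these two atoms becomes a triple bond. The other product, `COc1[cH:9][cH:7][n:4][n:1][c:5]1C`, is a pyridazine, a six-membered ring that runs through C5, N1, N4, C7, C9 and the methoxy-bearing carbon. C5-N1, C7-N4 and C7-C9, drawn single in the adduct, gain double-bond character in this ring. N4-N1, drawn double in the adduct, is the ring bond between the two adjacent nitrogens of the pyridazine. The comparison is of electronic energies in the gas phase; by reaction energy is meant the difference between the separate, relaxed molecules of the two sides; one set of geometries, optimised at B3LYP-D3(BJ)/def2-SVP, serves both levels. This step's reaction energy is -62.1 kcal/mol at B3LYP-D3(BJ)/def2-SVP and -66.4 kcal/mol at B3LYP-D3(BJ)/def2-TZVP; that is a shift of -4.3 kcal/mol. For this class (54 counted steps), the same change of level shifts the reaction energy by -4.2 kcal/mol in the median, by -4.8 kcal/mol to -4.0 kcal/mol in eight of ten; among those counted, this step lies inside that span. For a further step of this class, the estimate of the reaction energy at B3LYP-D3(BJ)/def2-TZVP is the value at B3LYP-D3(BJ)/def2-SVP less 4.2 kcal/mol; 0.6 kcal/mol is the margin, that span's farthest reach from its median; it is the shift's spread that the margin measures: how near either level comes to the true value is another matter. This step by the rule: -62.1 kcal/mol less 4.2 kcal/mol comes to -66.3 kcal/mol, against -66.4 kcal/mol at B3LYP-D3(BJ)/def2-TZVP, a gap of 0.1 kcal/mol, inside the margin; without the median shift the two values lie 4.3 kcal/mol apart.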